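`C=C/[CH:9]=[CH:5]\[CH:6]=[CH:7]/[CH2:2]NC(C)=O>>C=C[CH2:9]/[CH:5]=[CH:6]\[CH:7]=[CH:2]\NC(C)=O`

`C=C/[CH:9]=[CH:5]\[CH:6]=[CH:7]/[CH2:2]c1ccc(F)cc1>>C=C[CH2:9]/[CH:5]=[CH:6]\[CH:7]=[CH:2]\c1ccc(F)cc1`

Read from left to right, both reactions drawn here are of one class: each is a [1,5]-sigmatropic hydrogen shift.

Both reactions share one backbone: an open chain of seven carbons with three double bonds. A vinyl group sits on C9, the chain runs on through C5, C6 and C7, and it ends at C2, the one saturated carbon of the chain. C2 carries two hydrogens, one of them H2, and the group that varies. In both members H2-C2 breaks and H2-C9 forms in the same step, four chain bonds away from C2. Along the chain, C5-C9 drops to a single bond, C7-C6 drops to a single bond, C6-C5 rises to a double bond and C2-C7 rises to a double bond.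

The group on C2 is the one change in the drawing. In the acetamido member, C2 is bonded to the nitrogen of the amide. In the 4-fluorophenyl member, C2 is bonded to a carbon of a benzene ring with fluorine at the opposite ring position. Either way the group stands directly on the atom that loses H2. In each product, C9 is a saturated carbon with two hydrogens that carries the vinyl group, and the group stands on C2, now a carbon of a double bond.

The kind of energy and the medium stay the same throughout: electronic energy, in the gas phase; which barrier is the lower is said only for gaps over 1.0 kcal/mol; the energies at both levels rest on the geometries optimised at B3LYP-D3(BJ)/def2-SVP; both members' barriers are counted from the reactant at its lowest located minimum.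

The acetamido member comes to a barrier of 40.0 kcal/mol at B3LYP/def2-SVP, the 4-fluorophenyl member to one of 38.9 kcal/mol; the 4-fluorophenyl member's is the lower by 1.1 kcal/mol.

The barriers at B3LYP-D3(BJ)/def2-SVP are 35.6 kcal/mol for the acetamido member and 35.9 kcal/mol for the 4-fluorophenyl member; the gap, 0.3 kcal/mol, is too close to call.

The barriers move by -4.4 kcal/mol for the acetamido member and by -3.0 kcal/mol for the 4-fluorophenyl member between B3LYP/def2-SVP and B3LYP-D3(BJ)/def2-SVP; the gap, the 4-fluorophenyl member's barrier less the acetamido member's, goes from -1.1 kcal/mol to +0.3 kcal/mol: a move of 1.4 kcal/mol.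

Taking the counted pairs of the class together, 146 pairs of 105 reactions, barriers move by 1.9 kcal/mol in the median, gaps by 0.4 kcal/mol, each taken without its sign; in eight of ten pairs the gap moves by 0.8 kcal/mol at most; 59 of the pairs have a gap that is called at B3LYP/def2-SVP: at B3LYP-D3(BJ)/def2-SVP the order is kept in 51 of these, turned round in none and too close to call in 8; this pair is among those counted.

Turning to a further pair of the class, the gap at B3LYP/def2-SVP carries over to B3LYP-D3(BJ)/def2-SVP as it is, within 0.8 kcal/mol in eight cases of ten; a barrier by itself moves by 1.9 kcal/mol in the median, at least twice as far as a gap (0.4 kcal/mol); none of these numbers says how accurate either level is.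

Here the gap moves by 1.4 kcal/mol and so lies beyond the 0.8 kcal/mol that eight of ten keep; and the order that is called at B3LYP/def2-SVP cannot be called at B3LYP-D3(BJ)/def2-SVP.

How often such an estimate holds was counted on some computed cases of the class; for further cases it may hold less often.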